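`COc1ccccc1[C:9]1=[CH:3][C@@H:1]([SiH3:8])[CH:6]=[CH:2]1`

Two bonds are at stake here, Si8-C6 and Si8-C1. Here is the step as drawn, with its labels: `COc1ccccc1[C:9]1=[CH:3][C@@H:1]([SiH3:8])[CH:6]=[CH:2]1>>COc1ccccc1[C:9]1=[CH:2][C@H:6]([SiH3:8])[CH:1]=[CH:3]1`. Follow the ring with me. The ring holds five carbon atoms. The ortho-methoxyphenyl group stands on C9 on both sides. On the left the silyl group stands on C1, on the right on C6. What has to happen? Si8-C6 forms and Si8-C1 breaks. And the ring bonds? C1-C3 rises to a double bond, and so does C2-C9. C6-C2 drops to a single bond, and so does C9-C3. Strip the labels and the two sides differ only in the handedness mark at the carbon that bears silicon. As drawn, from left to right, this step is a [1,5]-sigmatropic shift of a silyl group around a cyclopentadiene ring.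

So what do you want to know? How high is the barrier, and from where do you count it? Does that number move when you change the level or the medium? And where does the step lead?

Before any number, fix the convention: the level is ωB97M-V/def2-TZVP//B3LYP-D3(BJ)/def2-SVP in the gas phase and the energies are given in electronic energy, unless something else is named; a barrier is counted from the reactant at its lowest located minimum. This step then faces a barrier in electronic energy above the reactant at its lowest located minimum at ωB97M-V/def2-TZVP//B3LYP-D3(BJ)/def2-SVP in the gas phase that comes to 13.0 kcal/mol. You can also start from the minimum at the reactant end of the path, a starting point of its own, and the calculation then gives a barrier in electronic energy above the minimum at the reactant end of the path at ωB97M-V/def2-TZVP//B3LYP-D3(BJ)/def2-SVP in the gas phase that comes to 13.0 kcal/mol.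

Now hold the geometries still and let the calculation change the level: the barrier in electronic energy above the reactant at its lowest located minimum in the gas phase, always with the saddle point and the minima on both sides as optimised at B3LYP-D3(BJ)/def2-SVP, comes to 14.8 kcal/mol at B3LYP-D3(BJ)/def2-SVP, 15.1 kcal/mol at B3LYP/6-31G(d), 14.7 kcal/mol at ωB97X-D/6-311+G(d,p), 13.8 kcal/mol at ωB97X-D/def2-TZVP and 13.0 kcal/mol at ωB97M-V/def2-TZVP. How far does each level stand from the one that built those geometries? Take them in turn: set against B3LYP-D3(BJ)/def2-SVP, B3LYP/6-31G(d)//B3LYP-D3(BJ)/def2-SVP moves the barrier, counted from the reactant at its lowest located minimum, by 0.3 kcal/mol, which counts as about the same, both in electronic energy in the gas phase. Next, set against B3LYP-D3(BJ)/def2-SVP, ωB97X-D/6-311+G(d,p)//B3LYP-D3(BJ)/def2-SVP moves the barrier, counted from the reactant at its lowest located minimum, by 0.1 kcal/mol, which counts as about the same, both in electronic energy in the gas phase. And for the third, set against B3LYP-D3(BJ)/def2-SVP, ωB97X-D/def2-TZVP//B3LYP-D3(BJ)/def2-SVP moves the barrier, counted from the reactant at its lowest located minimum, by 0.9 kcal/mol, which counts as about the same, both in electronic energy in the gas phase.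

What about the medium? Surround the molecule with a continuum and look at one solvent: going from the gas phase to a conductor-like polarizable continuum model of toluene at B3LYP-D3(BJ)/def2-SVP, in electronic energy, moves the barrier, counted from the reactant at its lowest located minimum, by 0.1 kcal/mol, which counts as about the same, and going from the gas phase to the SMD (solvation model based on density) continuum model of toluene at B3LYP-D3(BJ)/def2-SVP, in electronic energy, moves the barrier, counted from the reactant at its lowest located minimum, by 0.0 kcal/mol, which counts as about the same. Now the second solvent: going from the gas phase to a conductor-like polarizable continuum model of acetonitrile at B3LYP-D3(BJ)/def2-SVP, in electronic energy, moves the barrier, counted from the reactant at its lowest located minimum, by 0.3 kcal/mol, which counts as about the same, and going from the gas phase to the SMD (solvation model based on density) continuum model of acetonitrile at B3LYP-D3(BJ)/def2-SVP, in electronic energy, moves the barrier, counted from the reactant at its lowest located minimum, by 0.2 kcal/mol, which counts as about the same.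

Where does the step lead? The step has a reaction energy of 0.4 kcal/mol in electronic energy between the minima at the two ends of the path at B3LYP-D3(BJ)/def2-SVP in the gas phase. The step has a reaction energy of -0.1 kcal/mol in electronic energy between the minima at the two ends of the path at ωB97M-V/def2-TZVP//B3LYP-D3(BJ)/def2-SVP in the gas phase.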